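A: Start with the reactant as drawn, `N/[CH:9]=[CH:3]\[CH:7](N)/[N:2]=[N:4]\[H]`. C7 bears an amino group and the diazene nitrogen N2. N2 is doubly bonded to N4, and N4 carries H4. On its other side C7 is joined to C3, C3 is doubly bonded to C9, and C9 bears the second amino group.

B: And the products?

A: `N[CH2:9]/[CH:3]=[CH:7]/N` and `[N:4]#[N:2]`. C9-H4 forms. N4-H4 breaks, and C7-N2 breaks as well. C3-C7 rises to a double bond and N2-N4 to a triple bond, while C9-C3 drops to a single bond. The two nitrogens leave as dinitrogen. At the transition state the reacting atoms form a ring of six: H4, N4, N2, C7, C3 and C9.

B: What would one expect from the structures alone?

A: The forecaster reasoned that the hydrogen on N4 could reach C9 around that ring, so it expected a single smooth event with no intermediate. It thought that the amino group on C7 would steady C7 as its bond to nitrogen loosened. The amino group on C9 should, in the forecaster's view, make the alkene readier to take up the hydrogen. The forecaster argued that the release of dinitrogen would leave the products very low in energy, and it expected the barrier to be reduced for that reason. The same reasoning led it to expect a transition state that would come early. Within the event, the forecaster pictured the hydrogen transfer opening the change, and it guessed that N4-H4 would change before C9-H4.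

B: Then walk the path. Conventions at the start, please.

A: For the energies, the level is B3LYP-D3(BJ)/def2-SVP in the gas phase and the energies are given in electronic energy, unless something else is named; a barrier is counted from the minimum at the reactant end of the path. For the bonds, by bond order is meant the Wiberg bond order in the IAO basis, by charge the IAO charge.

B: Where do the three bonds stand on the way up?

A: Look at the distance from H4 to C9, at the hold of N4 on H4, and at the link from C7 to N2: 26% into the stretch of the path in which the bonds change, the electronic energy at B3LYP-D3(BJ)/def2-SVP in the gas phase stands at 6.9 kcal/mol above the minimum at the reactant end of the path; C9-H4 is 1.93 Å long (bond order 0.09), N4-H4 is 1.09 Å long (0.79), C7-N2 is 1.84 Å long (0.63). The guess that the hydrogen transfer would open the change does not hold: C7-N2 is already well stretched while H4 is still close to N4.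

B: Where does the transition state lie?

A: In the calculation, the transition state lies at 43% of the stretch of the path in which the bonds change. Concerning that position, the blind forecast that the transition state would be early holds: judged by how far the bond changes have come, the transition state is early.

B: How high is it?

A: The path itself has a barrier of 8.3 kcal/mol in electronic energy above the minimum at the reactant end of the path at B3LYP-D3(BJ)/def2-SVP in the gas phase. Single points on the same geometries give a barrier of 14.6 kcal/mol in electronic energy above the minimum at the reactant end of the path at ωB97M-V/def2-TZVP//B3LYP-D3(BJ)/def2-SVP in the gas phase.

B: And against the estimate?

A: The blind forecast of 18.0 kcal/mol for the barrier in electronic energy above the minimum at the reactant end of the path at B3LYP-D3(BJ)/def2-SVP in the gas phase came out 9.7 kcal/mol too high.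

B: Which of the two bonds to H4 moves when?

A: As for the sequence, the blind forecast that N4-H4 would change before C9-H4 along the path does not hold: along the path N4-H4 and C9-H4 change together.

B: Does any plateau or second barrier interrupt the descent?

A: On the course of the path: the forecast that the path would run in one stage holds: the path runs in one stage.

B: Then finish at the product end. Where is H4, and what remains between C7 and N2?

A: Close to the end of the stretch, with the dinitrogen departing, 99% into the stretch of the path in which the bonds change, the electronic energy at B3LYP-D3(BJ)/def2-SVP in the gas phase stands at 30.3 kcal/mol below the minimum at the reactant end of the path; C9-H4 is 1.11 Å long (bond order 0.88), N4-H4 is 2.02 Å long (0.04), C7-N2 is 2.34 Å long (0.05).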